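The forecaster reasoned that this four-membered lactone should open thermally and give an alkene and carbon dioxide in a concerted cycloreversion. The reactant `C[C@@:1]1(c2cccc([N+](=O)[O-])c2)[CH2:6][C:2](=O)[O:8]1` has a four-membered ring. That ring runs from the quaternary carbon C1 through the methylene carbon C6 to the carbonyl carbon C2, and on through the oxygen O8 back to C1. C1 also carries a methyl group and a meta-nitrophenyl group. C6-C2 breaks and C1-O8 breaks. C6-C1 rises to a double bond and O8-C2 rises to a double bond. The products are the alkene `C=C(C)c1cccc([N+](=O)[O-])c1` and carbon dioxide, `O=C=O`.

The forecaster pictured the two ring bonds stretching unevenly. It expected the carbon-oxygen bond at C1 to go further. The forecaster argued that C1 would tolerate the departure of the oxygen because its methyl and aryl groups could stabilize a partial positive charge there. It thought the meta-nitro group should discourage that charge somewhat, without changing the character of the step. The carbon-carbon bond from C6 to C2 was thought to lag and to stay closer to its original length at the saddle point. The forecaster reasoned that the stability of carbon dioxide should make the step strongly exothermic. It concluded that such a step should pass through an early transition state. The forecaster judged that the nitro group should nudge the barrier upward from what a plain aryl group would give.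

The calculation starts with the geometry of the opening ring. How far has each ring bond stretched at the saddle point? The optimised ring has a C6-C2 distance of 1.52 Å at the reactant end of the path, and the path carries it to a C6-C2 distance of 1.71 Å at the transition state. The forecast of 1.90 Å for C6-C2 came out 0.19 Å too long. For the bond to the ring oxygen, the same path runs from a C1-O8 distance of 1.47 Å at the reactant end of the path to a C1-O8 distance of 2.26 Å at the transition state. The forecast of 2.10 Å for C1-O8 came out 0.16 Å too short.

What motion carries the molecule across the saddle point? The structure there has a single imaginary frequency of 723i cm-1. C6-C2 makes up 69% of the stretching of the two breaking bonds in the imaginary mode, and C1-O8 makes up 31% of the stretching of the two breaking bonds in the imaginary mode.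

The electronic picture comes next, and for it the bond orders are of Wiberg's kind, in the IAO basis and the charges are IAO charges, at B3LYP-D3(BJ)/def2-SVP. The bond order of C6-C2 at the transition state, 0.64, is larger than that of C1-O8, 0.15. The two bonds that become double show a bond order of 1.19 for C6-C1 at the transition state and a bond order of 1.49 for O8-C2. Charges on the ring atoms can be followed along the same path. O8 starts with a charge of -0.38 e on O8 at the reactant end of the path and arrives at a charge of -0.54 e on O8 at the transition state. At the carbonyl carbon the pair of values is a charge of 0.53 e on C2 at the reactant end of the path and a charge of 0.56 e on C2 at the transition state. The methylene carbon has a charge of -0.33 e on C6 at the reactant end of the path and a charge of -0.37 e on C6 at the transition state.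

How far has each breaking bond come in terms of bond order? C6-C2 has covered 32% of the way to its product bond order, and C1-O8 has covered 83% of the way to its product bond order. On average the two breaking bonds stand at 58% of their change in bond order, with a synchronicity of 0.56 at the transition state. The blind forecast that the transition state would be early does not hold: this is a central transition state. Along the path the bonds change in one stage.

The energies remain, and what follows is enthalpy at ωB97M-V/def2-TZVP on geometries from B3LYP-D3(BJ)/def2-SVP in the gas phase wherever nothing else is named, with each barrier counted from the minimum at the reactant end of the path. Where does the product side lie? The calculation arrives at a reaction energy of -11.8 kcal/mol in enthalpy between the minima at the two ends of the path at ωB97M-V/def2-TZVP//B3LYP-D3(BJ)/def2-SVP in the gas phase. A continuum around the molecule also bears on the climb. Going from the gas phase to a conductor-like polarizable continuum model of toluene at B3LYP-D3(BJ)/def2-SVP, in electronic energy, lowers the barrier, counted from the reactant at its lowest located minimum, by 2.9 kcal/mol. Going from the gas phase to the SMD (solvation model based on density) continuum model of toluene at B3LYP-D3(BJ)/def2-SVP, in electronic energy, lowers the barrier, counted from the reactant at its lowest located minimum, by 2.6 kcal/mol. Going from the gas phase to a conductor-like polarizable continuum model of acetonitrile at B3LYP-D3(BJ)/def2-SVP, in electronic energy, lowers the barrier, counted from the reactant at its lowest located minimum, by 5.7 kcal/mol. Going from the gas phase to the SMD (solvation model based on density) continuum model of acetonitrile at B3LYP-D3(BJ)/def2-SVP, in electronic energy, lowers the barrier, counted from the reactant at its lowest located minimum, by 5.5 kcal/mol.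

How high is the climb from the lactone itself? The barrier in enthalpy above the minimum at the reactant end of the path in the gas phase, always with the saddle point and the minima on both sides as optimised at B3LYP-D3(BJ)/def2-SVP, comes to 30.5 kcal/mol at B3LYP-D3(BJ)/def2-SVP, 31.1 kcal/mol at B3LYP/6-31G(d), 36.0 kcal/mol at PBE0-D3(BJ)/def2-SVP, 39.1 kcal/mol at ωB97X-D/def2-SVP and 37.0 kcal/mol at ωB97M-V/def2-TZVP. The blind forecast of 36.0 kcal/mol for the barrier in enthalpy above the minimum at the reactant end of the path at ωB97M-V/def2-TZVP//B3LYP-D3(BJ)/def2-SVP in the gas phase came out 1.0 kcal/mol too low, which counts as a hit.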